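`CC(=O)OCc1ccc[n:7][c:9]1[N:3]=[N+:1]=[N-:6]`

The azide group sits on C9 of the pyridine ring, bonded through N3; the ring nitrogen N7 is the neighbour of C9 on one side, and the ring carbon on the other side carries an acetoxymethyl group: `CC(=O)OCc1ccc[n:7][c:9]1[N:3]=[N+:1]=[N-:6]>>CC(=O)OCc1ccc[n:7]2[c:9]1[n:3][n:1][n:6]2`.

As drawn, from left to right, this step is an azide-tetrazole ring closure.

What does the azide bring to the step? It is an open chain of three nitrogens, N3, N1 and N6. The drawing places a formal positive charge on N1 and a formal negative charge on N6, the terminal atom.

Which atoms are joined? The chain end N6 meets the ring nitrogen N7, and N7-N6 is the new bond. In the reactant N7 has two ring neighbours; in the product it has three bonded atoms, C9, N6 and its ring carbon.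

What does the product look like? N7, C9, N3, N1 and N6 make up a five-membered ring of four nitrogens and one carbon, and it shares N7 and C9 with the six-membered ring. C9-N3, drawn single in the reactant, and N1-N6, drawn double there, are bonds of this new ring. The product is drawn with no formal charges.

Nothing was optimised in a solvent model: the gas-phase geometries are kept, and the energy in such a model is computed on them as they are; the level is B3LYP-D3(BJ)/def2-SVP throughout, and the kind of energy is electronic; the zero of every barrier is the reactant at its lowest located minimum.

This step has a barrier of 20.6 kcal/mol in the gas phase and one of 18.8 kcal/mol in a conductor-like polarizable continuum model of acetonitrile, and the shift is -1.8 kcal/mol.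

With 414 steps of this class counted, the shift of the barrier has -1.2 kcal/mol as its median and -1.8 kcal/mol to -0.5 kcal/mol as the span of eight in ten; this step belongs to those counted and lies at the lower edge of that span.

If a further step of this class is in question, the estimate of the barrier in the conductor-like model of acetonitrile is the value in the gas phase less 1.2 kcal/mol; the margin that goes with the estimate is 0.7 kcal/mol, the farthest that the span runs from its median; the margin takes up the spread of the shift: how near a continuum model comes to a real solvent is another matter; with 0.7 kcal/mol of margin on 1.2 kcal/mol, eight cases of ten share the sign of the shift, while its size runs from -1.8 kcal/mol to -0.5 kcal/mol.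

Worked through for this step, 20.6 kcal/mol less 1.2 kcal/mol equals 19.4 kcal/mol; computed in the conductor-like model of acetonitrile, the barrier is 18.8 kcal/mol, a distance of 0.6 kcal/mol, inside the margin; the barrier in the gas phase, left as it is, lies 1.8 kcal/mol from the value computed in the conductor-like model of acetonitrile.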